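`CO[C@@:7]12[CH:2]=[CH:1][C@@H:3]([CH2:9][CH2:8]1)[C:6]([N+](=O)[O-])=[C:11]2C(F)(F)F`

No bond has to be made between separate atoms, and two have to be broken, C7-C8 and C3-C9, in the step `CO[C@@:7]12[CH:2]=[CH:1][C@@H:3]([CH2:9][CH2:8]1)[C:6]([N+](=O)[O-])=[C:11]2C(F)(F)F>>CO[c:7]1[cH:2][cH:1][cH:3][c:6]([N+](=O)[O-])[c:11]1C(F)(F)F.[CH2:9]=[CH2:8]`. The step drawn here, read from left to right, is a retro-Diels-Alder loss of an alkene from a bicyclooctadiene to an arene.

Both bonds run from a bridgehead of the bicyclic skeleton into the saturated two-carbon link. C7 carries the methoxy group and has four neighbours in the reactant: the methoxy oxygen, C2, C8 and C11. C3 has C1, C9, C6 and a hydrogen. Two further links join C7 and C3: C2 and C1, drawn with a double bond between them, and C11 and C6, also drawn with a double bond, where C11 bears the trifluoromethyl group and C6 the nitro group. C8 and C9 each carry two hydrogens, and they keep them. Breaking C7-C8 and C3-C9 takes these two carbons out of the skeleton as `[CH2:9]=[CH2:8]`, and C9-C8 rises to a double bond. The six atoms C7, C2, C1, C3, C6 and C11 stay behind as the ring of the arene `CO[c:7]1[cH:2][cH:1][cH:3][c:6]([N+](=O)[O-])[c:11]1C(F)(F)F`, which has its methoxy, trifluoromethyl and nitro groups on three neighbouring ring atoms, with C11 between C7 and C6. Every substituent stays on its carbon through the step, and in the arene C7 and C3 each keep three neighbours.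

Energies enter from here on, and the level is B3LYP-D3(BJ)/def2-SVP in the gas phase and the energies are given in electronic energy, unless something else is named; a barrier is counted from the minimum at the reactant end of the path. The bonds to watch are C7-C8 and C3-C9, and the bond orders are of Wiberg's kind, in the IAO basis. Taking the path from the reactant end, along the path the bonds change in one stage.

Where does the transition state lie? The transition state is reached at 44% of the stretch of the path in which the bonds change. Now to C7-C8 and C3-C9: the point at 44% of the stretch of the path in which the bonds change has an electronic energy at B3LYP-D3(BJ)/def2-SVP in the gas phase of 25.3 kcal/mol above the minimum at the reactant end of the path, with 2.15 Å for C7-C8 (bond order 0.42), 2.00 Å for C3-C9 (0.52).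

How high is the transition state? The calculation gives a barrier of 25.3 kcal/mol at B3LYP-D3(BJ)/def2-SVP in the gas phase, in electronic energy, above the minimum at the reactant end of the path. Beside it stands a barrier of 32.8 kcal/mol at ωB97M-V/def2-TZVP//B3LYP-D3(BJ)/def2-SVP in the gas phase, in electronic energy, above the minimum at the reactant end of the path.

How far have the bond changes come at the transition state? Judged by how far the bond changes have come at the transition state, 50% on average (under 40% early, over 60% late), the transition state is central; the per cent of the stretch says where it lies on the way, which is another measure.

How long do C7-C8 and C3-C9 become on the far side of the transition state? The point at 98% of the stretch of the path in which the bonds change has an electronic energy at B3LYP-D3(BJ)/def2-SVP in the gas phase of 5.1 kcal/mol above the minimum at the reactant end of the path, with 2.61 Å for C7-C8 (bond order 0.05), 2.57 Å for C3-C9 (0.06).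

The point at 98% of that stretch is not the path's end: its energy stands 13.6 kcal/mol above the minimum at the product end of the path. Overall the step has a -8.5 kcal/mol reaction energy at B3LYP-D3(BJ)/def2-SVP in the gas phase, in electronic energy, between the minima at the two ends of the path.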